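At the reactant end of the path no bond has started to change, and the structure to read is `C=CCOC(=S)Sc1ccccn1`. The whole step, with its reacting atoms labelled, is `c1ccc(S[C:1]([O:6][CH2:3][CH:5]=[CH2:9])=[S:2])nc1>>c1ccc(S[C:1](=[O:6])[S:2][CH2:9][CH:5]=[CH2:3])nc1`. As drawn, from left to right, this step is a concerted [3,3] rearrangement of an O-allylic thiono compound to the S-allylic thiolo compound.

On the left side of the arrow, C1 carries three partners: S2 through a double bond, O6 through a single bond, and a sulfur atom that links it to the pyridine ring at the carbon next to the ring nitrogen. From O6 an allyl chain runs through C3 and C5 to C9, with its double bond between C5 and C9. On the right side of the arrow, the chain is attached through C9 to S2, and its double bond lies between C3 and C5. Reading the two sides against each other, S2-C9 forms and O6-C3 breaks. In the same step, C1-O6 rises to a double bond, S2-C1 drops to a single bond, C3-C5 rises to a double bond and C5-C9 drops to a single bond. The pyridine ring and its sulfur atom stay on C1 on both sides.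

Two conventions apply from here on. Read every energy as electronic energy at B3LYP-D3(BJ)/def2-SVP in the gas phase unless the sentence names something else, and every barrier as measured from the minimum at the reactant end of the path. By bond order is meant the Wiberg bond order in the IAO basis.

Taking S2-C9 and O6-C3 as the bonds to watch, the point at 3% of the stretch of the path in which the bonds change has an electronic energy at B3LYP-D3(BJ)/def2-SVP in the gas phase of 12.8 kcal/mol above the minimum at the reactant end of the path, with 2.93 Å for S2-C9 (bond order 0.05), 1.51 Å for O6-C3 (0.82).

Where on this stretch does the transition state lie? The transition state comes at 32% of the stretch of the path in which the bonds change. At the transition state, C1, O6, C3, C5, C9 and S2 form a ring of six atoms, a chair. The saddle point carries a barrier in electronic energy above the minimum at the reactant end of the path at B3LYP-D3(BJ)/def2-SVP in the gas phase that comes to 20.6 kcal/mol. Beside that stands a barrier in electronic energy above the minimum at the reactant end of the path at ωB97M-V/def2-TZVP//B3LYP-D3(BJ)/def2-SVP in the gas phase that comes to 26.4 kcal/mol.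

Do the two drawn bond changes run together or one after the other? Along the path O6-C3 changes before S2-C9. At what point on the stretch does each of the two reach its midpoint? O6-C3 is half changed at 31% of the stretch of the path in which the bonds change, and S2-C9 is half changed at 54% of that stretch.

Next, with the same two bonds in view, the point at 48% of the stretch of the path in which the bonds change has an electronic energy at B3LYP-D3(BJ)/def2-SVP in the gas phase of 18.1 kcal/mol above the minimum at the reactant end of the path, with 2.56 Å for S2-C9 (bond order 0.43), 2.12 Å for O6-C3 (0.21).

At 48% of that stretch the path is not yet at its end: the energy there lies 30.5 kcal/mol above the minimum at the product end of the path. The step as a whole has a reaction energy in electronic energy between the minima at the two ends of the path at B3LYP-D3(BJ)/def2-SVP in the gas phase that comes to -12.4 kcal/mol.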